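`C[CH:3]=[N+:2]=[N-:5].COB(OC)[C:4]#[CH:9]`

You have two bonds to make here, C3-C4 and N5-C9, in `C[CH:3]=[N+:2]=[N-:5].COB(OC)[C:4]#[CH:9]>>COB(OC)[C:4]1=[CH:9][N:5]=[N:2][C@@H:3]1C`. As drawn, from left to right, this step is a 1,3-dipolar cycloaddition of a diazo compound to an alkyne. What are the two molecules? On the left stands diazoethane: C3 carries a methyl group and one hydrogen and is double-bonded to N2, the central nitrogen with the formal plus charge, while N5 is the terminal nitrogen with the formal minus charge. On the right stands an alkyne with a hydrogen on C9 and, on C4, a boron atom bearing two methoxy groups. Which ends meet? C3 bonds to C4, the carbon bearing boron, and N5 bonds to C9, the carbon bearing hydrogen. Does anything break? No bond breaks as drawn, but C3-N2 drops to a single bond, and C4-C9 changes from a triple to a double bond. What is new in the product? You now have a five-membered ring with no formal charges, and C3 is a stereocentre bearing its methyl group and hydrogen. Counted from the complex of the two partners: electronic energies, gas phase, geometries from B3LYP-D3(BJ)/def2-SVP throughout. This step's barrier reads 15.7 kcal/mol at B3LYP-D3(BJ)/def2-SVP and 16.3 kcal/mol at B3LYP-D3(BJ)/def2-TZVP, a move by +0.6 kcal/mol. In its class the 54 steps computed alike have a median move of +0.7 kcal/mol; eight of ten are found in the span from 0.0 kcal/mol to +1.2 kcal/mol: this step lies inside that span. For a next step of this class computed alike, add the class's median to its barrier at B3LYP-D3(BJ)/def2-SVP and allow 0.7 kcal/mol either way for the barrier at B3LYP-D3(BJ)/def2-TZVP: in eight of ten cases or more a counted step stayed within the allowance. This step's own barriers, 15.7 kcal/mol at B3LYP-D3(BJ)/def2-SVP and 16.3 kcal/mol at B3LYP-D3(BJ)/def2-TZVP, differ by 0.6 kcal/mol; the median puts the sum at 16.4 kcal/mol, a distance of 0.1 kcal/mol: within the allowance. This step is one of the 54 steps counted.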